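Start with what is drawn: `COC(=O)C[C:2](C)=[CH2:8].C[C:10](=[O:6])[O:9][OH:5]>>COC(=O)C[C@@:2]1(C)[CH2:8][O:5]1.C[C:10]([OH:6])=[O:9]`. The alkene carbon C2 carries a methyl group and a methylene that leads on to the ester group, while C8 is a plain methylene end with two hydrogens. On the other molecule, O5 is the outer oxygen of the oxygen-oxygen link and holds H5. O9 ties that link to C10, and C10 also carries a methyl group and the carbonyl oxygen O6.

Now read across the arrow. O5-O9 breaks, and O5 ends up bonded to both alkene carbons: C8-O5 and C2-O5 form, C8-C2 drops to a single bond, and the product has a three-membered ring of C2, C8 and O5. H5 changes owner as well: O5-H5 breaks and H5-O6 forms. On the acid side, C10-O6 drops to a single bond and O9-C10 rises to a double bond, which leaves a carboxylic acid. The step drawn here, read from left to right, is an epoxidation of an alkene by a peracid (the Prilezhaev reaction).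

A synthetic chemist wants two answers from this. How high is the barrier, and how much does that figure depend on the level of theory? The saddle point and the minima on both sides were optimised at B3LYP-D3(BJ)/def2-SVP, and every other level here is a single point on those structures. The setting, unless another is named: electronic energy, B3LYP-D3(BJ)/def2-SVP, the gas phase, with a barrier measured from the separated molecules.

For the climb to the saddle point, the calculation gives a barrier that comes to 7.8 kcal/mol in electronic energy above the separated molecules at B3LYP-D3(BJ)/def2-SVP in the gas phase. Across the step as a whole stands a reaction energy that comes to -49.7 kcal/mol in electronic energy between the separate, relaxed molecules of the two sides at B3LYP-D3(BJ)/def2-SVP in the gas phase.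

Next, a change of basis set: what comes out of B3LYP-D3(BJ)/def2-TZVP on the same structures? The saddle point now lies at a barrier that comes to 11.4 kcal/mol in electronic energy above the separated molecules at B3LYP-D3(BJ)/def2-TZVP//B3LYP-D3(BJ)/def2-SVP in the gas phase. The two sides of the step are separated by a reaction energy that comes to -47.0 kcal/mol in electronic energy between the separate, relaxed molecules of the two sides at B3LYP-D3(BJ)/def2-TZVP//B3LYP-D3(BJ)/def2-SVP in the gas phase. Set against the geometry's own level, from B3LYP-D3(BJ)/def2-SVP to B3LYP-D3(BJ)/def2-TZVP//B3LYP-D3(BJ)/def2-SVP the barrier, counted from the separated molecules, rises by 3.6 kcal/mol; both barriers are in electronic energy in the gas phase.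

What about B3LYP/6-31G(d), which carries a different name in both parts? Its single points place the saddle point at a barrier that comes to 13.7 kcal/mol in electronic energy above the separated molecules at B3LYP/6-31G(d)//B3LYP-D3(BJ)/def2-SVP in the gas phase. For the two sides of the step, the computed figure is a reaction energy that comes to -47.8 kcal/mol in electronic energy between the separate, relaxed molecules of the two sides at B3LYP/6-31G(d)//B3LYP-D3(BJ)/def2-SVP in the gas phase. Against the geometry's own level once again, from B3LYP-D3(BJ)/def2-SVP to B3LYP/6-31G(d)//B3LYP-D3(BJ)/def2-SVP the barrier, counted from the separated molecules, rises by 5.9 kcal/mol; both barriers are in electronic energy in the gas phase.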